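Which bonds have to be made and broken in `CC[N+:8](=[CH2:6])[O-:2].N#CC[CH:1]=[CH2:4]>>CC[N:8]1[CH2:6][C@@H:1](CC#N)[CH2:4][O:2]1`?

As drawn, from left to right, this step is a 1,3-dipolar cycloaddition of a nitrone to an alkene. Start with the new bonds: C6-C1 forms and O2-C4 forms. C6 is the methylene end of the nitrone, the carbon doubly bonded to N8, and O2 is the oxygen on that same nitrogen. O2 is drawn with a negative charge, and N8 carries the positive charge and the ethyl group. In the alkene, C4 is the methylene end, and C1 carries one hydrogen and the cyanomethyl group. No drawn bond is lost outright. C6-N8 drops to a single bond, and C1-C4 drops to a single bond. N8 and O2 are both neutral in the product, which is a ring of five atoms, linked as N8, C6, C1, C4, O2 and back to N8. C1 is a new stereocentre there, drawn in one configuration. At the saddle point the reacting atoms form a ring of five atoms, and the shape is endo, the reference group being the cyanomethyl group.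

As its zero a barrier has the separated molecules; the geometries are those optimised in the gas phase, and a solvent model enters by single-point energies on them; one level serves throughout, B3LYP-D3(BJ)/def2-SVP, and the energies are electronic. This step's barrier is 6.7 kcal/mol in the gas phase and 8.6 kcal/mol in a conductor-like polarizable continuum model of toluene; the shift with the change of medium is +1.9 kcal/mol. In the class as counted, 489 steps, the same change of medium shifts the barrier by +1.6 kcal/mol in the median, and by +0.9 kcal/mol to +2.4 kcal/mol in eight of ten; this step is one of the counted; it lies within that span. For a further step that belongs to this class, the barrier in the conductor-like model of toluene is estimated as the one in the gas phase plus 1.6 kcal/mol, in most cases within 0.8 kcal/mol, the farthest that the span runs from its median; the margin speaks of the shift alone and leaves open whether the continuum model is right. For the step at hand, 6.7 kcal/mol plus 1.6 kcal/mol gives 8.3 kcal/mol, beside 8.6 kcal/mol computed in the conductor-like model of toluene; the gap, 0.3 kcal/mol, lies inside the margin; had nothing been added, 1.9 kcal/mol would lie between the two.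

How often such an estimate holds was counted on some computed cases of the class; for further cases it may hold less often.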